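Notes to self on one ring expansion, forecast against calculation. What the forecaster could see: the two drawn structures, the list of bonds that change, the method and the medium. What it could not see: any energy, any length, any bond order.

The reactant is `N[CH:1]1N[CH:9]1[CH:8]1N[C:3]1=O`. It has two three-membered rings. One holds C1, a nitrogen and C9, and C1 bears an amino group outside the ring. The other holds C8, a nitrogen and the carbonyl carbon C3. The two rings are joined by C8-C9. The product is `N[CH:1]1N[CH:9]=[CH:8]N[C:3]1=O`, a single six-membered ring. Between the two pictures C1-C9 breaks, C3-C8 breaks, C1-C3 forms, and C8-C9 rises to a double bond. The four reacting carbons C1, C9, C8 and C3 make up a ring of four atoms at the saddle point.

Now the forecast. The forecaster reasoned that both small rings would give up their ring tension and that the product would gain an amide in a relaxed ring plus a new double bond next to nitrogen. It expected the step to release a great deal of energy for that reason. The forecaster argued that a step of this kind should have a transition state that looks like the reactant, so it guessed an early one. On the barrier, the forecaster thought that the opening of the small rings would bring it down, but that it should stay appreciable because three bonds reorganise at once. The forecaster pictured the amino group and the ring nitrogen on C1 pushing that carbon toward C3, so that the new bond could begin to close while the others were only partly stretched. It expected C1-C3 to be still long at the transition state, and it expected C1-C9 to be stretched only a little beyond its value in the reactant.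

Next, the geometry of the saddle point. The calculation gives lengths of 1.91 Å for C1-C9 and 1.58 Å for C3-C8 and 2.12 Å for C1-C3 at the transition state. Of the two breaking bonds, C3-C8 at the transition state, 1.58 Å, is shorter than C1-C9, 1.91 Å.

For the electronic side I need a convention: the bond orders are of Wiberg's kind, in the IAO basis and the charges are IAO charges, at B3LYP-D3(BJ)/def2-SVP on the data set's geometries. The calculation gives a bond order of 0.41 for C1-C9 at the transition state, a bond order of 0.67 for C3-C8 and a bond order of 0.35 for C1-C3. The link between the two old rings shows a bond order of 1.12 for C8-C9. On how far each breaking bond has come: C1-C9 stands at 57% of its change in bond order, and C3-C8 stands at 26% of its change in bond order. That puts C1-C9 further along than the words "stretched only a little" in the forecast suggest. For the new bond, C1-C3 stands at 38% of its change in bond order. On the two breaking bonds: at the transition state, C1-C9 is further along than C3-C8. Over all three, the three forming and breaking bonds have made 40% of their change in bond order on average at the transition state. The charges at the two ends of the new bond are -0.05 e on C1 and 0.44 e on C3.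

Now the energies, with the convention up front: energies are given in electronic energy at B3LYP-D3/TZVP in the gas phase, unless something else is named, and a barrier is counted from the reactant as the data set optimised it on its own. The saddle point and the energies, at B3LYP-D3/TZVP, come from the RGD1 data set, which assigned the saddle point to this reaction with a trained classifier and reports no path followed from it at a DFT level; ours, on the data set's geometries, are the bond orders and charges, at B3LYP-D3(BJ)/def2-SVP. The data set lists this step in the opposite direction: the side told here as the reactant is the one that it lists as the product, and the barrier told here is counted from the data set's own energies of the saddle point and of that side.

The calculation gives a barrier of 56.3 kcal/mol in electronic energy at B3LYP-D3/TZVP in the gas phase (above the reactant as the data set optimised it on its own). For the balance of the two sides it gives a reaction energy in electronic energy at B3LYP-D3/TZVP in the gas phase (between the molecules of the two sides, each as the data set optimised it on its own) that comes to -63.3 kcal/mol. For the way back it gives a reverse barrier of 119.6 kcal/mol in electronic energy at B3LYP-D3/TZVP in the gas phase (above the product as the data set optimised it on its own).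

Verdicts, item by item. On the breaking bond in the amino-bearing ring: the blind forecast of 1.95 Å for C1-C9 at the transition state was 0.04 Å too long, which counts as a hit. On the new bond: the forecast of 2.25 Å for C1-C3 was 0.13 Å too long, which counts as a hit. On the position of the saddle point: the blind forecast that the transition state would be early does not hold: the transition state is central. On the barrier: the blind forecast of 28.0 kcal/mol for the barrier in electronic energy at B3LYP-D3/TZVP in the gas phase (above the reactant as the data set optimised it on its own) was 28.3 kcal/mol too low.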